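`CN1[CH2:5][CH:6]=[C:3](C(C)(C)C)[CH2:8]1`

A tert-butyl group sits on C3 and a methyl group on the ring nitrogen in the reaction as drawn: `CN1[CH2:5][CH:6]=[C:3](C(C)(C)C)[CH2:8]1>>Cn1[cH:5][cH:6][c:3](C(C)(C)C)[cH:8]1.[H][H]`. The step drawn here, read from left to right, is a loss of dihydrogen from a five-membered ring (a 1,4-elimination across the ring). The starting molecule, `CN1[CH2:5][CH:6]=[C:3](C(C)(C)C)[CH2:8]1`, is a five-membered ring of one nitrogen and four carbons with one double bond. Going round from the nitrogen, the ring atoms run C5, C6, C3, C8 and back to the nitrogen. C5 and C8 are the two ring methylene carbons, and each is bonded directly to the nitrogen, which carries the methyl group and no hydrogen. C5 bears H5 and a second hydrogen; C8 bears H8 and a second hydrogen. C6 and C3 share the ring's double bond. C6 bears one hydrogen. C3 bears the tert-butyl group, a central carbon with three methyl groups, and no hydrogen. The two methylene carbons have different neighbours: C5 stands next to C6, with its hydrogen, and C8 stands next to C3, with its tert-butyl group. Two bonds break in this step, H5-C5 and C8-H8, and one forms, H5-H8: one hydrogen from each methylene carbon leaves as `[H][H]`. The second hydrogen on each of these carbons stays in place. Within the ring, C6-C3 drops to a single bond, C5-C6 rises to a double bond, and C3-C8 rises to a double bond. The five ring atoms stay joined in the same order. The product, `Cn1[cH:5][cH:6][c:3](C(C)(C)C)[cH:8]1`, is a pyrrole: its ring now has two double bonds, and C5 and C8 each bear one hydrogen. Gas phase, electronic energies, barriers from the reactant at its lowest located minimum; the geometries come from B3LYP-D3(BJ)/def2-SVP. This step's barrier reads 47.2 kcal/mol at B3LYP/def2-SVP and 45.6 kcal/mol at B3LYP-D3(BJ)/def2-SVP, a move by -1.6 kcal/mol. Of its class 159 steps are computed alike: for them that move has a median of -1.5 kcal/mol, and eight of ten lie between -2.1 kcal/mol and -0.9 kcal/mol: this step lies inside that span. A next step of this class computed alike: its barrier at B3LYP/def2-SVP plus the class's median, give or take 0.6 kcal/mol, is what to expect at B3LYP-D3(BJ)/def2-SVP: it held in eight of ten or more of these steps. For this step too the sum came within the allowance: 45.7 kcal/mol, 0.1 kcal/mol from its barrier at B3LYP-D3(BJ)/def2-SVP; taken as it is, the barrier at B3LYP/def2-SVP misses that at B3LYP-D3(BJ)/def2-SVP by 1.6 kcal/mol; this step is itself among the 159 steps counted.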